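`[H]/N=[C:5](/[N:8]=[C:7]=O)[NH:9]N`

Three nitrogen atoms sit on C5 in the reactant of `[H]/N=[C:5](/[N:8]=[C:7]=O)[NH:9]N>>N=[C:5]=[N:8][C:7](=O)[NH:9]N`: an imine nitrogen bearing one hydrogen, N8 and N9. The bonds that change in this step: a carbon-nitrogen bond forms, a carbon-nitrogen bond breaks, a carbon-nitrogen single bond becomes a double bond and a carbon-nitrogen double bond becomes a single bond; the members of its class, steps that start from one molecule, drawn from a public data set and recomputed here, share this pattern. Of a structure only the changing bonds, and which of them have an atom in common, decide on membership; 10 non-hydrogen atoms is the largest member's size. The reactant is an open-chain molecule in which the imine carbon C5 carries an isocyanate group through N8 and a hydrazino group through N9. N8 is joined to C5 by a single bond and to C7 by a double bond, and C7 also holds a double bond to oxygen. N9 bears one hydrogen and a terminal amino group, and it stands three bonds from C7 along the chain through C5 and N8. In the step, N9 leaves C5 and attaches to C7: N9-C7 forms and N9-C5 breaks. N8-C7 drops to a single bond, and C5-N8 rises to a double bond. At the saddle point the reacting atoms C5, N8, C7 and N9 form a ring of four atoms. The product is a carbodiimide whose C5 now bears two double bonds, one to the imine nitrogen and one to N8; C7 now bears the carbonyl oxygen, N8 and the hydrazino group through N9. The geometries come from B3LYP-D3(BJ)/def2-SVP; the barriers, electronic energies in the gas phase, count from the minimum at the reactant end of the path. This step's barrier reads 32.8 kcal/mol at B3LYP-D3(BJ)/def2-SVP and 29.5 kcal/mol at ωB97M-V/def2-TZVP, a move by -3.3 kcal/mol. Among the 116 steps of its class computed alike the median move is -1.3 kcal/mol; between -3.4 kcal/mol and +0.4 kcal/mol lie eight of ten: this step lies inside that span. Here the allowance outweighs the class's median move, -1.3 kcal/mol; what carries over to a next step computed alike is the barrier at B3LYP-D3(BJ)/def2-SVP plus the class's median, with an allowance of 2.1 kcal/mol, as an estimate of the barrier at ωB97M-V/def2-TZVP: the sum lay that near in eight of ten or more of the steps counted. Left as it stands, this step's 32.8 kcal/mol at B3LYP-D3(BJ)/def2-SVP lies 3.3 kcal/mol from its barrier at ωB97M-V/def2-TZVP; adding the median gives 31.5 kcal/mol and leaves 2.0 kcal/mol: within the allowance. The 116 steps counted include this step.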